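Take a look at the reaction as drawn, class: `Clc1ccc([CH:3]=[N+:5]=[N-:9])cc1.C1[CH:4]=[CH:2]1>>Clc1ccc([C@H:3]2[N:5]=[N:9][C@@H:2]3C[C@H:4]23)cc1`. What sits on the reacting atoms? Start with the diazo compound, `[N-:9]=[N+:5]=[CH:3]c1ccc(Cl)cc1`. Its carbon C3 carries one hydrogen and a benzene ring, and that ring has a chlorine atom para to C3. C3 is bonded to N5, which bears the formal positive charge, and N5 is bonded to the terminal N9, which bears the formal negative charge. Now turn to the partner, cyclopropene, `[CH:2]1=[CH:4]C1`. What do you find on its double bond? C4 and C2 each carry one hydrogen, and both are bonded to the same methylene carbon, the third atom of a three-membered ring. The chlorine-bearing benzene ring therefore stands on C3, and the methylene group stands next to both C4 and C2.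

As drawn, from left to right, this step is a 1,3-dipolar cycloaddition of a diazo compound to an alkene.

So follow the atoms through the step. Which new bonds do you have to draw? There are two of them. C3-C4 forms, and it joins the diazo carbon to one carbon of the alkene. N9-C2 forms, and it joins the terminal nitrogen to the other carbon of the alkene. What happens to the bonds already there? C3-N5 drops to a single bond, and C4-C2 drops to a single bond as well. N9-N5 is drawn double on both sides of the arrow, while the formal charges on N5 and N9 are gone from the product. Where does that leave you? You arrive at `Clc1ccc([C@H:3]2[N:5]=[N:9][C@@H:2]3C[C@H:4]23)cc1`. Its five-membered ring runs through C3, N5, N9, C2 and C4, and its three-membered ring holds C2, C4 and the methylene carbon. The two rings share the C4-C2 bond. C3 still carries its hydrogen and the benzene ring with its chlorine atom. And the path between the two ends? At the saddle point, the reacting atoms C3, C4, C2, N9 and N5 form a ring of five atoms.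

At B3LYP-D3(BJ)/def2-SVP in the gas phase: electronic energies, counted from the complex of the two partners; a bond's progress is the share made of its change in Wiberg bond order between the path's two ends. This step's barrier is 11.1 kcal/mol and its reaction energy -50.7 kcal/mol. The saddle point in numbers: C3-C4 2.29 Å (bond order 0.27) and N9-C2 2.35 Å (bond order 0.24). On the mean the two forming bonds have come 25% of their way at the saddle point; the 657 steps of its class computed alike show a median of 34%, eight of ten between 27% and 39%: this step lies under the lower end of that span. Halved at the median of their reaction energies, -23.3 kcal/mol, these steps show a median of 32% at the saddle points of the more downhill half and of 37% in the other half: in this class the bonds have come less far at the saddle points of the more downhill steps; this step is of the more downhill half. The 87 classes computed alike, cut in three by their median reaction energies: in the most downhill third (-107.9 kcal/mol to -31.5 kcal/mol) the classes' saddle points lie at a median of 27%, in the middle third at 39%, in the third at the uphill end (-9.5 kcal/mol to +39.7 kcal/mol) at 51%; this step's class, at -23.3 kcal/mol, is of the middle third; for related steps textbooks know this direction, the more downhill the earlier the saddle point, as the Hammond postulate. Eight of ten or more of the steps of this step's class keep within 7 points of its median; allow for as much on a next step of the class; less far the more downhill that next step is. For steps of this kind the more reliable ωB97M-V/def2-TZVP puts the reaction energy about 8 kcal/mol lower than B3LYP-D3(BJ)/def2-SVP does, which would make it about -59 kcal/mol for this step. At ωB97M-V/def2-TZVP the median reaction energy for this step's class would be about -31 kcal/mol in place of -23.3 kcal/mol.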